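Student: Which bonds change when this aldehyde meets this ketone, and how high is the barrier of the step?

Tutor: Take the reaction as drawn: `C[CH:9]=[O:6].CC1C[CH:4](C)[C:3]1=O>>CC1C[CH:4](C)[CH:9](C)[O:6][C:3]1=O`. In this step a carbon-carbon bond forms, a carbon-oxygen bond forms, a carbon-carbon bond breaks and a carbon-oxygen double bond becomes a single bond; the steps of its class, steps that start from two molecules, taken from a public data set and computed anew, all share this pattern of bonds between the same elements. The class takes in which changing bonds share an atom and leaves out all else in a structure; in size the members go up to 10 non-hydrogen atoms.

Start with what sits on and next to the reacting atoms. The aldehyde supplies C9 and O6: C9 carries a methyl group and a hydrogen, and its double bond goes to O6, which has no other neighbour. The ketone supplies C3 and C4, and it is a four-membered ring of carbon atoms. C3 is the carbonyl carbon, with its oxygen outside the ring. One ring neighbour of C3 is a carbon bearing a methyl group and a hydrogen, and the other is C4. C4 carries a methyl group and a hydrogen as well, and its third carbon neighbour is the ring's methylene group.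

Now the changes, bond by bond. C9-C4 forms, joining the aldehyde carbon to the ring carbon beside the carbonyl. C3-O6 forms, joining the aldehyde oxygen to the carbonyl carbon of the ketone. C4-C3 breaks, and the four-membered ring opens there. C9-O6 drops to a single bond.

At the saddle point, C3, C4, C9 and O6 form a ring of four atoms.

The product is a lactone with a new ring of six atoms. In it, C3 bears its carbonyl oxygen and O6, O6 links C3 to C9, and C9 bears a methyl group, a hydrogen and C4.

One level throughout, B3LYP-D3(BJ)/def2-SVP, geometries and harmonic frequencies included; 298.15 K, ideal gases at 1 atm each; in this class two molecules meet at the saddle point; each barrier is taken from the separated molecules. To reach a free energy of activation the electronic barrier is corrected for zero-point energy, for thermal enthalpy and, through minus the temperature times its change, for entropy. This step's barrier goes from 46.2 kcal/mol in electronic energy to 61.5 kcal/mol in free energy: by +15.3 kcal/mol. By itself the entropy term is +14.7 kcal/mol: two molecules that moved freely are one unit at the saddle point, and that motion is now vibration. Four in five of 72 counted steps of the class show a correction from +11.1 kcal/mol to +15.2 kcal/mol, median +13.2 kcal/mol; this step's correction lies over that range. A margin of 2.1 kcal/mol around the electronic barrier plus 13.2 kcal/mol took in at least four in five of these steps: keep it for a further step. Applied here the rule yields 59.4 kcal/mol, the calculation 61.5 kcal/mol; that leaves 2.1 kcal/mol, which is inside the margin; the margin is the greater distance from the median to an end of the range, so a step past the end nearer the median may still fall inside it.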